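I take the step as drawn: `C/[N+:9]([CH2-:1])=[CH:7]/C#N.C/[CH:6]=[N:4]/C>>C[N:9]1[CH2:1][N:4](C)[C@@H:6](C)[C@@H:7]1C#N`. As drawn, from left to right, this step is a 1,3-dipolar cycloaddition of an azomethine ylide to an imine. Partner A is `[CH2-:1]/[N+:9](C)=[CH:7]\C#N`, which bears C1, C7 and N9, and partner B is `C/[CH:6]=[N:4]/C`, which bears N4 and C6.

I begin with the frontier orbitals of each partner. Partner A has the HOMO of partner A at -5.3 eV at B3LYP-D3(BJ)/def2-SVP and the LUMO of partner A at -1.4 eV at B3LYP-D3(BJ)/def2-SVP. Partner B has the HOMO of partner B at -6.7 eV at B3LYP-D3(BJ)/def2-SVP and the LUMO of partner B at 0.1 eV at B3LYP-D3(BJ)/def2-SVP. Which of the two pairings of filled and empty orbitals is the closer one? The gap from the HOMO of partner A to the LUMO of partner B at B3LYP-D3(BJ)/def2-SVP, 5.3 eV, and the gap from the HOMO of partner B to the LUMO of partner A at B3LYP-D3(BJ)/def2-SVP, 5.3 eV, are about the same. So which partner gives electrons? I keep that question open and go to the atoms.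

C1 is a methylene end bonded to N9. N9 carries a methyl group and the formal positive charge. C1 carries the formal negative charge. C7 carries the cyano group. In partner B, C6 carries a methyl group and N4 carries another. Two bonds must form: C7-C6 and C1-N4. The double bonds C6-N4 and C7-N9 drop to single bonds. The product ring has five atoms: N9, C1, N4, C6 and C7. Nothing in that drawing tells me how far each new bond has come at the saddle point, so I look there next.

The shape is endo. The optimised structure has 2.31 Å for C7-C6 and 2.13 Å for C1-N4 at the transition state, along with a single imaginary frequency of 373i cm-1. The product end of the path has C7-C6 at 1.58 Å at the product end of the path and C1-N4 at 1.45 Å.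

How far has each bond come? I need a yardstick for that: charges are IAO charges and bond orders are Wiberg bond orders in the IAO basis, at B3LYP-D3(BJ)/def2-SVP. C7-C6 stands at 34% of its change in bond order at the transition state, and C1-N4 stands at 35% of its change in bond order. At the transition state, C1-N4 and C7-C6 are about equally far along. What about two of the bonds that carry the old multiple-bond character, including C1-N9, which is drawn single but is partly double in the ylide by resonance? In the calculation, the saddle point has a bond order of 1.55 for C6-N4 at the transition state and a bond order of 1.40 for C1-N9. Where does this point stand on the path? This is an early transition state, and the path has a single stage.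

Now back to my open question on the electrons. Partner A has given up 0.07 e of charge at the transition state, and partner B has taken up 0.07 e of charge at the transition state.

Next I turn to energies: what follows is electronic energy at ωB97M-V/def2-TZVP on geometries from B3LYP-D3(BJ)/def2-SVP in the gas phase, with each barrier counted from the complex of the two partners, wherever nothing else is named. What does it cost to bend each partner into shape? The electronic distortion energy of partner B at B3LYP-D3(BJ)/def2-SVP in the gas phase, 8.7 kcal/mol, is smaller than that of partner A, 14.2 kcal/mol. Against that cost stands an electronic interaction energy of -18.7 kcal/mol between the two distorted partners at the transition state at B3LYP-D3(BJ)/def2-SVP in the gas phase.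

How high is the barrier? The calculation gives a 12.2 kcal/mol barrier at ωB97M-V/def2-TZVP//B3LYP-D3(BJ)/def2-SVP in the gas phase, in electronic energy, above the complex of the two partners. And where does the step end? Its end point comes with a -45.5 kcal/mol reaction energy at ωB97M-V/def2-TZVP//B3LYP-D3(BJ)/def2-SVP in the gas phase, in electronic energy, between the minima at the two ends of the path.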